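Start with what the drawing can vouch for. In `CC(=O)Oc1ccc([C:6]#[N+:2][S-:1])cc1` a chain of three atoms runs from C6 through N2 to S1. C6 carries a benzene ring with an acetoxy group para to the chain, and S1 stands at the open end with a formal negative charge, beside the formal positive charge on N2. In `[CH2:8]=[CH:4]OC` the double bond joins C4 and C8. C4 bears the methoxy group and one hydrogen, while C8 is a bare methylene end.

What has to be settled is which end meets which. Each carbon of the double bond must find a partner among C6 and S1, and there are two ways to pair them. On the path named substituted carbon at carbon, C6-C4 forms and S1-C8 forms, giving `CO[C@H:4]1[CH2:8][S:1][N:2]=[C:6]1c1ccc(OC(C)=O)cc1`. On the path named substituted carbon at sulfur, C6-C8 forms and S1-C4 forms, giving `CO[C@@H:4]1[CH2:8][C:6](c2ccc(OC(C)=O)cc2)=[N:2][S:1]1`. On both, C4-C8 drops to a single bond and C6-N2 drops to a double bond. Either product holds a five-membered ring.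

Can the structures alone tell the two apart? A blind forecast was made on exactly that question. The forecaster reasoned that the methoxy group would polarise the double bond and make C8 the nucleophilic end. It reasoned that C6 would be the electrophilic end of the chain. The forecaster expected that the best match would pair C8 with C6 and leave C4 to bond to S1. The forecaster argued that joining C4 to C6 would bring the methoxy group close to the aryl ring on C6. It thought that C8 and S1 would make a mismatched pair. The forecaster expected that the path with the substituted carbon at sulfur would have the lower barrier. It also guessed a figure for the gap to the other path.

Barriers are counted from the separated molecules; unless something else is named they are given in electronic energy, in the gas phase, at ωB97M-V/def2-TZVP//B3LYP-D3(BJ)/def2-SVP. On the fork, the blind forecast that the substituted carbon at sulfur path would have the lower barrier holds: the barrier in electronic energy above the separated molecules at ωB97M-V/def2-TZVP//B3LYP-D3(BJ)/def2-SVP in the gas phase on the substituted carbon at carbon path, 13.3 kcal/mol, is higher than that on the substituted carbon at sulfur path, 9.3 kcal/mol. As for the size of the gap, the blind forecast of 3.0 kcal/mol for the gap by which the substituted carbon at sulfur path would lie below the other, both barriers taken in electronic energy above the separated molecules at ωB97M-V/def2-TZVP//B3LYP-D3(BJ)/def2-SVP in the gas phase, came out 1.0 kcal/mol too small, which counts as a hit.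

A sceptic asks next what the calculation claims and how far the claim reaches. The substituted carbon at sulfur path is favoured over the substituted carbon at carbon path, of the paths computed. Put as a single figure, the barrier in electronic energy above the separated molecules at ωB97M-V/def2-TZVP//B3LYP-D3(BJ)/def2-SVP in the gas phase of the substituted carbon at sulfur path lies 4.0 kcal/mol below that of the substituted carbon at carbon path.

Those barriers belong to two structures, and the structures have to be looked at. What sits at each saddle point? The optimised structure has 2.19 Å for C6-C4 and 2.65 Å for S1-C8 at the transition state of the substituted carbon at carbon path. The rival shows 2.23 Å for C6-C8 and 3.01 Å for S1-C4 at the transition state of the substituted carbon at sulfur path.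

How far have the forming bonds come? A length needs a bond order beside it. The bond orders are of Wiberg's kind, in the IAO basis, at B3LYP-D3(BJ)/def2-SVP. The mean share of their change in bond order that the two forming bonds have made at the transition state of the substituted carbon at carbon path, 32%, is larger than that at the transition state of the substituted carbon at sulfur path, 24%. Where does that place each saddle point along its path? The transition state is early in both paths. How evenly do the two forming bonds share the work? The synchronicity at the transition state of the substituted carbon at sulfur path, 0.76, is smaller than that at the transition state of the substituted carbon at carbon path, 0.95.

What of the far side of each path, the products? The reaction energy in electronic energy between the separate, relaxed molecules of the two sides at ωB97M-V/def2-TZVP//B3LYP-D3(BJ)/def2-SVP in the gas phase on the substituted carbon at sulfur path, -50.6 kcal/mol, is lower than that on the substituted carbon at carbon path, -47.2 kcal/mol.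

One question remains: how far does the gap lean on the method? The level used for the geometries offers a second pair of barriers. The barrier in electronic energy above the separated molecules at B3LYP-D3(BJ)/def2-SVP in the gas phase on the substituted carbon at carbon path, 8.2 kcal/mol, is higher than that on the substituted carbon at sulfur path, 3.9 kcal/mol.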